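`CC(=O)/[CH:8]=[N+:1](/C)[O-:5].C1CC1[CH:6]=[CH2:4]`

I have two bonds to make here: C8-C4 and O5-C6. No bond breaks outright as drawn. C8-N1 drops to a single bond, and C4-C6 drops to a single bond. I write the whole change out: `CC(=O)/[CH:8]=[N+:1](/C)[O-:5].C1CC1[CH:6]=[CH2:4]>>CC(=O)[C@H:8]1[N:1](C)[O:5][C@@H:6](C2CC2)[CH2:4]1`. As drawn, from left to right, this step is a 1,3-dipolar cycloaddition of a nitrone to an alkene.

Now the partners, one at a time. The nitrone is `CC(=O)/[CH:8]=[N+:1](/C)[O-:5]`. C8 carries a hydrogen and the carbonyl group. N1 carries the methyl group and O5, and it is joined to C8 by a double bond. N1 has a formal positive charge and O5 a formal negative one. The alkene is `C1CC1[CH:6]=[CH2:4]`. C6 carries the cyclopropyl group, and C4 is the methylene end.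

So C8 pairs with C4, and O5 pairs with C6. I commit to that pairing because the drawn product demands it. The product is `CC(=O)[C@@H:8]1[CH2:4][C@H:6](C2CC2)[O:5][N:1]1C`. Its five-membered ring runs C8, N1, O5, C6, C4 and back to C8. N1 and O5 have no formal charge there. N1-O5 is drawn as a single bond on both sides. The carbonyl group and the cyclopropyl group appear in the product as they stand in the partners.

The transition state on this path is exo, and s-trans at the carbonyl group on C8. That settles which path I am following.

Now I need numbers, and I fix their terms. What follows is electronic energy at B3LYP-D3(BJ)/def2-SVP in the gas phase, with each barrier counted from the complex of the two partners, wherever nothing else is named. Charges are IAO charges and bond orders are Wiberg bond orders in the IAO basis. The path has a single stage.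

Where does the transition state lie? 47% of the stretch of the path in which the bonds change lies before the transition state.

I look at C8-C4 and O5-C6 now. In the calculation, the point at 47% of the stretch of the path in which the bonds change has an electronic energy at B3LYP-D3(BJ)/def2-SVP in the gas phase of 14.7 kcal/mol above the complex of the two partners, with 2.13 Å for C8-C4 (bond order 0.42), 2.14 Å for O5-C6 (0.34).

How far have the two forming bonds come at the transition state? At the transition state the two forming bonds stand, on average, at 39% of their change in bond order; under 40% counts as early and over 60% as late, so it is early; the per cent of the stretch measures something else, the place on the way.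

How high is the barrier? In the calculation this step has a barrier that comes to 14.7 kcal/mol above the complex of the two partners, in electronic energy at B3LYP-D3(BJ)/def2-SVP in the gas phase. Beside it stands a barrier that comes to 17.1 kcal/mol above the complex of the two partners, in electronic energy at ωB97M-V/def2-TZVP//B3LYP-D3(BJ)/def2-SVP in the gas phase.

I go on along the path and return to C8-C4 and O5-C6. On the computed path, the point at 96% of the stretch of the path in which the bonds change has an electronic energy at B3LYP-D3(BJ)/def2-SVP in the gas phase of 11.9 kcal/mol below the complex of the two partners, with 1.58 Å for C8-C4 (bond order 0.94), 1.61 Å for O5-C6 (0.83). The path goes on beyond the point at 96% of that stretch: the energy there is still 10.1 kcal/mol above the minimum at the product end of the path. For the step as a whole the calculation finds a reaction energy of -22.0 kcal/mol between the minima at the two ends of the path, in electronic energy at B3LYP-D3(BJ)/def2-SVP in the gas phase.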